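`ClC=[C:8]=[O:5].CO[C:4](C)=[C:7]=O`

I look at the drawing. C4 carries a methoxy group and a methyl group, and a double bond joins it to C7. C7 holds its own oxygen, so that half is a ketene with both substituents on C4. In the other ketene, C8 sits between O5 and a carbon that bears chlorine. I write the step down: `ClC=[C:8]=[O:5].CO[C:4](C)=[C:7]=O>>CO[C@@:4]1(C)/[C:8](=C/Cl)[O:5][C:7]1=O`.

As drawn, from left to right, this step is a [2+2] cycloaddition of two ketenes to a 4-alkylidene beta-lactone (the diketene type).

Two bonds form, C4-C8 and C7-O5. C4-C7 drops to a single bond, and C8-O5 drops to a single bond. The product holds a four-membered ring, with a chlorine-bearing carbon double-bonded outside it.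

Now the questions. How high is the saddle point above the two ketenes? Which number do I mean when I say barrier? What becomes of that number when I change the kind of energy, the level, the medium?

I need a convention before I quote anything. Unless something else is named, an energy here is an electronic energy at ωB97M-V/def2-TZVP on geometries from B3LYP-D3(BJ)/def2-SVP in the gas phase, and a barrier is counted from the separated molecules. On that footing I start from a barrier in electronic energy above the separated molecules at ωB97M-V/def2-TZVP//B3LYP-D3(BJ)/def2-SVP in the gas phase that comes to 7.4 kcal/mol.

I take the kinds of energy in turn. Zero-point energy is my next stop, with a barrier in electronic energy with zero-point energy above the separated molecules at ωB97M-V/def2-TZVP//B3LYP-D3(BJ)/def2-SVP in the gas phase that comes to 8.7 kcal/mol. Enthalpy is the stop after that, and I note a barrier in enthalpy above the separated molecules at ωB97M-V/def2-TZVP//B3LYP-D3(BJ)/def2-SVP in the gas phase that comes to 8.1 kcal/mol. Free energy comes next, and here I find a barrier in free energy (harmonic, 1 atm) above the separated molecules at ωB97M-V/def2-TZVP//B3LYP-D3(BJ)/def2-SVP in the gas phase that comes to 21.9 kcal/mol. I turn to the low modes and write down a barrier in free energy (low modes after Grimme, 1 atm) above the separated molecules at ωB97M-V/def2-TZVP//B3LYP-D3(BJ)/def2-SVP in the gas phase that comes to 22.1 kcal/mol.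

One more choice remains. The standard state of a free energy for dissolved molecules is the fixed reference concentration at which every species is counted. With that reference I write down a barrier in free energy (harmonic, 1 M) above the separated molecules at ωB97M-V/def2-TZVP//B3LYP-D3(BJ)/def2-SVP in the gas phase that comes to 20.0 kcal/mol. The low-mode version reads as a barrier in free energy (low modes after Grimme, 1 M) above the separated molecules at ωB97M-V/def2-TZVP//B3LYP-D3(BJ)/def2-SVP in the gas phase that comes to 20.2 kcal/mol.

Now I keep the structures and go back to electronic energy to change the level. On the geometries optimised at B3LYP-D3(BJ)/def2-SVP, the saddle point's and those of the minima on both sides, the barrier in electronic energy above the separated molecules in the gas phase comes to 5.2 kcal/mol at B3LYP-D3(BJ)/def2-SVP, 7.6 kcal/mol at ωB97X-D/6-311+G(d,p), 9.2 kcal/mol at ωB97X-D/def2-TZVP and 7.4 kcal/mol at ωB97M-V/def2-TZVP. I measure two of these against the level of the geometry. Going from B3LYP-D3(BJ)/def2-SVP to ωB97X-D/6-311+G(d,p)//B3LYP-D3(BJ)/def2-SVP, in electronic energy in the gas phase, raises the barrier, counted from the separated molecules, by 2.4 kcal/mol. Likewise, going from B3LYP-D3(BJ)/def2-SVP to ωB97X-D/def2-TZVP//B3LYP-D3(BJ)/def2-SVP, in electronic energy in the gas phase, raises the barrier, counted from the separated molecules, by 3.9 kcal/mol.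

The medium is the last thing I change. Going from the gas phase to a conductor-like polarizable continuum model of toluene at B3LYP-D3(BJ)/def2-SVP, in electronic energy, lowers the barrier, counted from the separated molecules, by 2.2 kcal/mol. Likewise, going from the gas phase to the SMD (solvation model based on density) continuum model of toluene at B3LYP-D3(BJ)/def2-SVP, in electronic energy, lowers the barrier, counted from the separated molecules, by 2.0 kcal/mol. I move on to the polar end of the pair. Going from the gas phase to a conductor-like polarizable continuum model of acetonitrile at B3LYP-D3(BJ)/def2-SVP, in electronic energy, lowers the barrier, counted from the separated molecules, by 4.3 kcal/mol. Likewise, going from the gas phase to the SMD (solvation model based on density) continuum model of acetonitrile at B3LYP-D3(BJ)/def2-SVP, in electronic energy, lowers the barrier, counted from the separated molecules, by 4.8 kcal/mol.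

Where does the step lead? The path has a reaction energy in electronic energy between the minima at the two ends of the path at B3LYP-D3(BJ)/def2-SVP in the gas phase that comes to -37.6 kcal/mol. The step ends with a reaction energy in electronic energy between the minima at the two ends of the path at ωB97M-V/def2-TZVP//B3LYP-D3(BJ)/def2-SVP in the gas phase that comes to -41.6 kcal/mol.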